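`[CH:1]#[N+:7][CH2-:6].C/[CH:3]=[CH:5]/[N+](=O)[O-]`

A methyl group sits on C3 and a nitro group on C5 of the alkene `C/[CH:3]=[CH:5]/[N+](=O)[O-]`, and each of these two carbons bears one hydrogen. Its partner `[CH:1]#[N+:7][CH2-:6]` has one hydrogen on C1, a triple bond from C1 to the positively charged N7, and a negatively charged methylene end at C6. On the other side stands `C[C@@H:3]1[CH2:6][N:7]=[CH:1][C@H:5]1[N+](=O)[O-]`. The step drawn here, read from left to right, is a 1,3-dipolar cycloaddition of a nitrile ylide to an alkene. The product is a five-membered ring with one nitrogen atom. Two bonds are new on the product side: C1-C5 forms between the carbon bearing the nitro group and the ylide carbon bearing one hydrogen, and C6-C3 forms between the methylene carbon and the carbon bearing the methyl group. C5-C3 drops to a single bond. No bond breaks as drawn. The triple bond at N7 appears as a double bond, and the formal charges on N7 and C6 are gone. C3 and C5 are drawn as stereocentres. The two levels differ in how the energy is computed, not in the structures: the geometries are those of B3LYP-D3(BJ)/def2-SVP; by reaction energy is meant the difference between the separate, relaxed molecules of the two sides; the energies are electronic, in the gas phase. This step's reaction energy reads -68.4 kcal/mol at B3LYP-D3(BJ)/def2-SVP and -63.1 kcal/mol at B3LYP-D3(BJ)/def2-TZVP; that is a shift of +5.3 kcal/mol. Within the class, over 262 counted steps, the same change of level shifts the reaction energy by +4.9 kcal/mol in the median, by +4.1 kcal/mol to +5.8 kcal/mol in eight of ten; among those counted, this step lies inside that span. With a further step of this class in hand, the estimate of the reaction energy at B3LYP-D3(BJ)/def2-TZVP is the value at B3LYP-D3(BJ)/def2-SVP plus 4.9 kcal/mol; 0.9 kcal/mol is the margin, as far as that span reaches from the median; it is the shift's spread that the margin measures: how near either level comes to the true value is another matter. On this step: -68.4 kcal/mol plus 4.9 kcal/mol gives -63.5 kcal/mol, against -63.1 kcal/mol at B3LYP-D3(BJ)/def2-TZVP, a gap of 0.4 kcal/mol, inside the margin. B3LYP-D3(BJ)/def2-TZVP puts this step's reaction energy too high: on the same geometries ωB97M-V/def2-TZVP gives -74.4 kcal/mol.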